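The forecaster in this case could see the structures of reactant and product, the list of bonds that change, the level and the medium, but it could see no number from the calculation. It could not read off the height of the barrier, the distances at the saddle point or the position of that point along the path. The step as drawn is `C[C:6](=O)[CH2:3]/[C:2](O)=[N:8]/N>>C[C:6](=O)[C:2]1(O)[N:8](N)[CH2:3]1`.

In the reactant, C3 is a methylene carbon that joins the acetyl carbon C6 to C2. C2 carries a hydroxyl group and a double bond to N8, and N8 carries an amino group. In the product, C2 holds both the hydroxyl group and the acetyl group, and C2, N8 and C3 make up a three-membered ring. C2-C6 forms, C3-N8 forms, C3-C6 breaks and C2-N8 drops to a single bond. The acetyl carbon thus leaves C3 for C2, and the methylene carbon ends up bonded to N8.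

From these drawings the forecaster pictured an acyl shift from C3 to C2 with N8 trapping the methylene carbon. The forecaster reasoned that the three-membered ring and the lost conjugation would leave the product above the reactant. Such a product should come with a late transition state, with C3-C6 largely broken and C3-N8 already fairly short. The forecaster argued that three bonds reorganising through a bridged geometry would demand energy from the outset, and that the ring and the unfavourable balance should push the barrier up further. The forecaster inferred from this a figure for the barrier and a distance for each of those two bonds.

Four items are now to be weighed against the calculation, and the height of the saddle point comes first. What follows is electronic energy at M06-2X/def2-TZVP on geometries from B3LYP-D3(BJ)/def2-SVP in the gas phase wherever nothing else is named, with each barrier counted from the minimum at the reactant end of the path. The saddle point on this path carries a single imaginary frequency of 666i cm-1. For its height, the calculation gives a barrier in electronic energy above the minimum at the reactant end of the path at M06-2X/def2-TZVP//B3LYP-D3(BJ)/def2-SVP in the gas phase that comes to 88.7 kcal/mol. The blind forecast of 55.0 kcal/mol for the barrier in electronic energy above the minimum at the reactant end of the path at M06-2X/def2-TZVP//B3LYP-D3(BJ)/def2-SVP in the gas phase lies 33.7 kcal/mol under the calculated value. For the step as a whole, the computed balance is a reaction energy of 22.2 kcal/mol in electronic energy between the minima at the two ends of the path at M06-2X/def2-TZVP//B3LYP-D3(BJ)/def2-SVP in the gas phase.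

The geometry can now be taken bond by bond, beginning with the carbon-carbon bond that is lost. The optimised reactant has a C3-C6 distance of 1.54 Å at the reactant end of the path, and the saddle point has a C3-C6 distance of 1.84 Å at the transition state. The forecast of 2.10 Å for C3-C6 is 0.26 Å longer than the calculated value.

The bond that closes the ring on the nitrogen side comes next. The optimised product has a C3-N8 distance of 1.47 Å at the product end of the path, and the saddle point has a C3-N8 distance of 2.27 Å at the transition state. The forecast of 1.90 Å for C3-N8 is 0.37 Å shorter than the calculated value.

The third bond to examine is C2-C6, a new bond between two carbon atoms. The product end of the path has a C2-C6 distance of 1.51 Å at the product end of the path, and the saddle point has a C2-C6 distance of 1.53 Å at the transition state.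

Distances leave one question open: how far has each bond come at the saddle point? The bond orders are of Wiberg's kind, in the IAO basis and the charges are IAO charges, at B3LYP-D3(BJ)/def2-SVP. The computed structure there has a bond order of 0.83 for C2-C6 at the transition state, a bond order of 0.52 for C3-C6 and a bond order of 0.27 for C3-N8. The carbon-nitrogen bond of the drawn double bond stands at a bond order of 1.19 for C2-N8. C2-C6 has made 88% of its change in bond order, and C3-C6 has made 46% of its change in bond order. C3-N8 has made 27% of its change in bond order. On average the three forming and breaking bonds stand at 53% of their change in bond order, and the calculation assigns a synchronicity of 0.68 at the transition state.

The two atoms that the ring closure joins can also be followed by their charges. For the nitrogen end, the path has a charge of -0.22 e on N8 at the reactant end of the path and a charge of -0.07 e on N8 at the transition state. For the carbon end, it has a charge of -0.32 e on C3 at the reactant end of the path and a charge of -0.38 e on C3 at the transition state.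

Turning to the motion across the saddle point, of the stretching of the three forming and breaking bonds in the imaginary mode, C3-C6 makes up 89%. The path runs in one stage, and along the path C3-C6 lags behind C2-C6. On the place of the saddle point along that path, the blind forecast that the transition state would be late does not hold: the saddle point is central.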